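I start with the drawing: `CO[c:7]1[cH:6][cH:8]c(=O)o[cH:2]1.CS[C:5]#[C:1]C>>CO[C:7]1=[CH:6][C@H:8]2C(=O)O[C@@H:2]1[C:1](C)=[C:5]2SC`. The pyrone is a ring of six atoms with a lactone carbonyl. C2 sits next to the ring oxygen. C8 sits next to the carbonyl carbon. C7 carries the methoxy group and is bonded to C2. On the alkyne, C5 carries the methylthio group and C1 carries a methyl group. So I pair the atoms: C8-C5 forms, and C2-C1 forms. C6-C7 rises to a double bond, C2-C7 and C6-C8 drop to single bonds, and C1-C5 drops from a triple to a double bond.

As drawn, from left to right, this step is a Diels-Alder reaction of a 2-pyrone with an alkyne.

How high should the climb be? The forecaster reasoned that the pyrone had to give up its ring stabilisation. The forecaster judged that alkynes were sluggish partners without strong activation. The forecaster assumed that the pairing here was only moderately matched. That should place the barrier in the usual range for a pyrone with an unactivated alkyne. And the overall energy? The forecaster expected a clearly downhill step, and it reasoned that two new sigma bonds would pay for the lost pi bonds. The forecaster thought the lost ring stabilisation and the bridged product would hold the gain well short of an open diene and alkyne.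

Now I commit to a convention. Energies are given in electronic energy at ωB97M-V/def2-TZVP//B3LYP-D3(BJ)/def2-SVP in the gas phase, unless something else is named, and a barrier is counted from the separated molecules. The saddle point stands at a 23.1 kcal/mol barrier in electronic energy above the separated molecules at ωB97M-V/def2-TZVP//B3LYP-D3(BJ)/def2-SVP in the gas phase. The blind forecast of 27.0 kcal/mol for the barrier in electronic energy above the separated molecules at ωB97M-V/def2-TZVP//B3LYP-D3(BJ)/def2-SVP in the gas phase came out 3.9 kcal/mol too high.

I go on one kind of energy at a time. First I write down a 24.0 kcal/mol barrier in electronic energy with zero-point energy above the separated molecules at ωB97M-V/def2-TZVP//B3LYP-D3(BJ)/def2-SVP in the gas phase. Next I have a 23.6 kcal/mol barrier in enthalpy above the separated molecules at ωB97M-V/def2-TZVP//B3LYP-D3(BJ)/def2-SVP in the gas phase. After that comes a 37.8 kcal/mol barrier in free energy (harmonic, 1 atm) above the separated molecules at ωB97M-V/def2-TZVP//B3LYP-D3(BJ)/def2-SVP in the gas phase.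

The low modes are the next choice. Grimme's treatment places each vibration's entropy between that of a harmonic oscillator and that of a free rotor, the softer the vibration the closer to the rotor, while zero-point energy and enthalpy stay harmonic. With it I note a 38.1 kcal/mol barrier in free energy (low modes after Grimme, 1 atm) above the separated molecules at ωB97M-V/def2-TZVP//B3LYP-D3(BJ)/def2-SVP in the gas phase.

The standard state is my last choice. The harmonic modes then bring a 35.9 kcal/mol barrier in free energy (harmonic, 1 M) above the separated molecules at ωB97M-V/def2-TZVP//B3LYP-D3(BJ)/def2-SVP in the gas phase. Grimme's modes then bring a 36.3 kcal/mol barrier in free energy (low modes after Grimme, 1 M) above the separated molecules at ωB97M-V/def2-TZVP//B3LYP-D3(BJ)/def2-SVP in the gas phase.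

Where does the step lead? The path ends on a reaction energy in electronic energy between the minima at the two ends of the path at ωB97M-V/def2-TZVP//B3LYP-D3(BJ)/def2-SVP in the gas phase that comes to -41.3 kcal/mol. I also record a reaction energy in electronic energy between the minima at the two ends of the path at B3LYP-D3(BJ)/def2-SVP in the gas phase that comes to -35.1 kcal/mol. I then write a reaction energy in electronic energy between the separate, relaxed molecules of the two sides at ωB97M-V/def2-TZVP//B3LYP-D3(BJ)/def2-SVP in the gas phase that comes to -45.1 kcal/mol. The blind forecast of -23.0 kcal/mol for the reaction energy in electronic energy between the separate, relaxed molecules of the two sides at ωB97M-V/def2-TZVP//B3LYP-D3(BJ)/def2-SVP in the gas phase came out 22.1 kcal/mol too high.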